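`C[C:1](C)=[S+:4][O-:8].C[Si](C)(C)C[C:2]#[CH:9]`

I have this step between a sulfine and an alkyne: how far along its path does the saddle point lie, and where does that stand among steps of its kind?

Start with the ring of atoms in which the bonds change: at the saddle point, C1, S4, O8, C9 and C2 form a ring of five atoms. The step as drawn runs `C[C:1](C)=[S+:4][O-:8].C[Si](C)(C)C[C:2]#[CH:9]>>C[Si](C)(C)C[C:2]1=[CH:9][O:8][S:4][C:1]1(C)C`.

The step drawn here, read from left to right, is a 1,3-dipolar cycloaddition of a sulfine (a thiocarbonyl oxide) to an alkyne.

Take the sulfine on the left, atom by atom. Its central atom is S4, drawn with a positive formal charge. S4 has a double bond to C1 and a single bond to O8, and O8 carries the negative formal charge. C1 bears two methyl groups and no hydrogen. O8 has no neighbour other than S4.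

Now the other partner. C2 and C9 are the two ends of a carbon-carbon triple bond. C9 is the terminal end and bears one hydrogen. C2 bears a methylene group. That methylene carbon is bonded to silicon, and the silicon carries three methyl groups, which makes a trimethylsilyl group on the methylene carbon.

Next, pair the ends. Two bonds form. C1-C2 joins the sulfine carbon with its two methyl groups to the alkyne carbon that bears the methylene group. O8-C9 joins the sulfine oxygen to the terminal alkyne carbon. C1-S4 drops to a single bond. C2-C9 is a triple bond on the left and a double bond on the right. S4-O8 is drawn as a single bond on both sides.

The two partners end as one molecule, a ring that runs from C1 to C2, on to C9, O8 and S4, and back to C1. In that product C1 still bears its two methyl groups and is bonded to both S4 and C2. C9 still bears its hydrogen and is now bonded to O8. C2 still bears the methylene group with the trimethylsilyl group on it. The formal charges on S4 and O8 no longer appear in the drawing.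

A bond's progress is the share made of its change in Wiberg bond order from end to end of the path; the energies, electronic, in the gas phase, at B3LYP-D3(BJ)/def2-SVP, count from the complex of the two partners.

The step has a barrier of 23.4 kcal/mol and a reaction energy of -46.5 kcal/mol.

The saddle point has C1-C2 at 2.33 Å (bond order 0.31) and O8-C9 at 2.04 Å (bond order 0.35).

The 405 steps of its class, computed alike, have a median of 30% for how far the two forming bonds have come at the saddle point, and eight of ten lie between 28% and 31%; here it is 32% on the mean: this step lies at the upper edge of that span, within a point of its end.

Of these steps the half with a reaction energy of -57.5 kcal/mol or under has its saddle points at a median of 29%, the other half at 30%: within a point of each other: in this class the two halves do not part; this step is of the less downhill half.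

Its class beside two others computed alike, in the order of their median reaction energies; each gives that median and the median of how far the bonds have come at the saddle points: this step's own class, 405 steps: -57.5 kcal/mol, 30%; 68 steps of the kind a [2+2] cycloaddition of two ketenes to a cyclobutane-1,3-dione: -27.8 kcal/mol, 39%; 71 steps of the kind a 1,3-dipolar cycloaddition of nitrous oxide to an alkene: +0.9 kcal/mol, 42%.

Eight of ten or more of the steps of this step's class keep within 2 points of its median; allow for as much on a next step of the class. A basis as small as def2-SVP describes oxidised sulfur poorly. On the same geometries the more reliable ωB97M-V/def2-TZVP gives this step a barrier of 31.3 kcal/mol and a reaction energy of -37.9 kcal/mol. At ωB97M-V/def2-TZVP the median reaction energy for this step's class would be about -50 kcal/mol in place of -57.5 kcal/mol. At ωB97M-V/def2-TZVP the median reaction energy for the 1,3-dipolar cycloaddition of nitrous oxide to an alkene would be about -5 kcal/mol in place of +0.9 kcal/mol, so over half of the steps counted for it are downhill, not uphill.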